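`[H]/N=C(\C[CH:4]=[O:8])[CH:3]([OH:9])[CH3:7]`

Four bonds to make or break, C4-C7, O8-H9, C7-C3 and O9-H9, all read off this step: `[H]/N=C(\C[CH:4]=[O:8])[CH:3]([OH:9])[CH3:7]>>[H]/N=C(\C[CH:4]([OH:8])[CH3:7])[CH:3]=[O:9]`. The class of this step gathers steps that start from one molecule, drawn from two public data sets and recomputed alike, in each of which, as here, a carbon-carbon bond forms, a hydrogen-oxygen bond forms, a carbon-carbon bond breaks, a hydrogen-oxygen bond breaks, a carbon-oxygen single bond becomes a double bond and a carbon-oxygen double bond becomes a single bond. The class takes in which changing bonds share an atom and leaves out all else in a structure; in size the members go up to 10 non-hydrogen atoms.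

The reactant is one open chain with no ring, built round an imine carbon whose nitrogen carries one hydrogen. That carbon has two arms. One is a methylene leading to C4, an aldehyde carbon with one hydrogen and a double bond to O8. The other is C3, a secondary alcohol carbon bearing one hydrogen, the hydroxyl oxygen O9 with H9 on it, and the methyl carbon C7. The methyl group changes carbons: C7-C3 breaks and C4-C7 forms. H9 changes oxygens: O9-H9 breaks and O8-H9 forms. C3-O9 rises to a double bond, and C4-O8 drops to a single bond. At the saddle point the reacting atoms C3, C7, C4, O8, H9 and O9 form a ring of six atoms. The product `[H]/N=C(/[CH:3]=[O:9])C[CH:4]([CH3:7])[OH:8]` is again an open chain, with a new aldehyde at C3 and a new secondary alcohol at C4.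

Geometries from B3LYP-D3(BJ)/def2-SVP; on them electronic energies in the gas phase, barriers from the minimum at the reactant end of the path. This step's barrier is 64.9 kcal/mol at B3LYP-D3(BJ)/def2-SVP and 70.5 kcal/mol at ωB97M-V/def2-TZVP: it moves by +5.6 kcal/mol. For that change the class's median is +4.3 kcal/mol over 178 steps computed alike; eight of ten lie between +1.9 kcal/mol and +7.0 kcal/mol; this step lies inside that span. For a next step of this class computed alike: add the class's median to the barrier at B3LYP-D3(BJ)/def2-SVP and allow for 2.7 kcal/mol: in eight of ten or more of these steps the sum lay that near the barrier at ωB97M-V/def2-TZVP. Taken as it is, this step's barrier at B3LYP-D3(BJ)/def2-SVP misses the one at ωB97M-V/def2-TZVP by 5.6 kcal/mol; the sum with the median, 69.2 kcal/mol, is 1.3 kcal/mol off, within the allowance. The 178 steps counted include this step.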